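`[H]/[N:3]=[C:4](N)/[C:8](C)=[CH:2]/C.[H][H]`

Six atoms make up the ring at the saddle point: C2, C8, C4, N3, Ha and Hb. Going round it, the chain N3, C4, C8, C2 of `[H]/[N:3]=[C:4](N)/[C:8](C)=[CH:2]/C` is closed by the two hydrogens of `[H][H]`. Reading off the product `C[CH2:2][C:8](C)=[C:4](N)[NH2:3]`: C2-Hb and N3-Ha are the new bonds, and Ha-Hb breaks. Along the chain, C4-N3 drops to a single bond, C4-C8 rises to a double bond and C2-C8 drops to a single bond. C2 and N3 each end up carrying two hydrogens, and the amino group stays on C4.

The saddle point and the minima on both sides were optimised at B3LYP-D3(BJ)/def2-SVP. Every other level in these notes is a single point on those geometries. Two things to pin down: how high is this step at the geometry's own level, and how far from that number do the other levels land?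

Convention for these notes: energies are given in electronic energy at B3LYP-D3(BJ)/def2-SVP in the gas phase, unless something else is named, and a barrier is counted from the separated molecules. Starting with the geometry's own level, the step has a 28.1 kcal/mol barrier in electronic energy above the separated molecules at B3LYP-D3(BJ)/def2-SVP in the gas phase.

Now one level at a time. With the basis set kept, the next single point gives a 31.2 kcal/mol barrier in electronic energy above the separated molecules at B3LYP/def2-SVP//B3LYP-D3(BJ)/def2-SVP in the gas phase. In electronic energy in the gas phase, the change from B3LYP-D3(BJ)/def2-SVP to B3LYP/def2-SVP//B3LYP-D3(BJ)/def2-SVP raises the barrier, counted from the separated molecules, by 3.1 kcal/mol.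

The last single point has another functional and another basis set, and for this step it gives a 34.4 kcal/mol barrier in electronic energy above the separated molecules at ωB97M-V/def2-TZVP//B3LYP-D3(BJ)/def2-SVP in the gas phase. In electronic energy in the gas phase, the change from B3LYP-D3(BJ)/def2-SVP to ωB97M-V/def2-TZVP//B3LYP-D3(BJ)/def2-SVP raises the barrier, counted from the separated molecules, by 6.2 kcal/mol.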